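Look at the step as drawn, `C[C:3]1(C)[CH:9]=[CH:7][CH:8]=[C:4](c2cccc(F)c2)[S:2]1>>C[C:3](C)=[CH:9]/[CH:7]=[CH:8]\[C:4](c1cccc(F)c1)=[S:2]`, and start with what you can read off at the reacting atoms. C3 carries two methyl groups, and its ring neighbours are S2 and C9. S2 has no substituent of its own: its two bonds run to C3 and C4. C4 carries a phenyl ring with a fluorine at a meta position. C9, C7 and C8 each carry one hydrogen. The step drawn here, read from left to right, is a six-electron ring opening of a 2H-thiopyran, in which the bond from sulfur to the saturated ring carbon breaks, to an open-chain thiocarbonyl compound with a cis middle double bond.

What is the molecule on the left? You have a six-membered ring of one sulfur atom and five carbon atoms, and it holds two carbon-carbon double bonds. In the ring, C9-C7 and C8-C4 are drawn double, while C3-C9, C7-C8 and S2-C4 are drawn single.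

And the molecule on the right? It is an open chain with sulfur at one end and the two methyl groups at the other, and it has three double bonds in a row of alternating single and double links.

Which bond is gone? S2-C3 breaks. Which bonds are new between atoms that were apart? You will find none on the product side. The other changes lie in the drawn bond orders. S2-C4 rises to a double bond, and this is the thiocarbonyl group. C3-C9 rises to a double bond as well. C9-C7 drops to a single bond. C7-C8 rises to a double bond, and you can see C9 and C4 on the same side of it. C8-C4 drops to a single bond.

Both levels are run on one set of geometries, from B3LYP-D3(BJ)/def2-SVP; the comparison is of electronic energies in the gas phase; a reaction energy is the difference between the reactant and the product, each at its lowest located minimum. From B3LYP/def2-SVP to B3LYP-D3(BJ)/def2-SVP this step's reaction energy goes from 9.8 kcal/mol to 13.7 kcal/mol, a shift of +3.9 kcal/mol. In this class, with 290 steps counted, the median shift is +2.7 kcal/mol, with eight of ten between +1.4 kcal/mol and +4.0 kcal/mol; this step is among those counted and lies inside that span. For a further step in this class, its reaction energy at B3LYP/def2-SVP plus 2.7 kcal/mol stands for the one at B3LYP-D3(BJ)/def2-SVP, with a margin of 1.3 kcal/mol (how far that span reaches from its median); it is the shift's spread that the margin measures: how near either level comes to the true value is another matter. This step by the rule: 9.8 kcal/mol plus 2.7 kcal/mol comes to 12.5 kcal/mol; at B3LYP-D3(BJ)/def2-SVP the calculation gives 13.7 kcal/mol; the two values lie 1.2 kcal/mol apart, inside the margin.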